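`CC([C@@H]1C[C@@H](OC(c2ccccc2)c2ccccc2)CC[N:2]1C)C.[CH3:8][Br:6]`

One bond has to be made, N2-C8, and one has to be broken, C8-Br6, in this reaction: `CC([C@@H]1C[C@@H](OC(c2ccccc2)c2ccccc2)CC[N:2]1C)C.[CH3:8][Br:6]>>c1ccccc1C(c1ccccc1)O[C@H]1CC[N+:2]([CH3:8])(C)[C@@H](C1)C(C)C.[Br-:6]`. The step is a halide displacement at carbon by a tertiary amine. In the reactants N2 is a neutral ring nitrogen that bears a methyl group and stands beside the ring carbon with the isopropyl group, and C8 is the carbon of the bromomethane, bonded to Br6. In the product N2 carries two methyl groups and a formal positive charge, and Br6 stands alone as bromide.

What has to be known before any barrier is believed? How high does the saddle point stand, in which kind of energy, and counted from where? Here, energies are gas-phase electronic energy, measured from the isolated molecules, unless said otherwise. Both geometries and energies were obtained with a neural network potential named OrbMol v2. The bare number for the saddle point is a 24.9 kcal/mol barrier above the separate molecules, in electronic energy. The path began from one initial conformer.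

What becomes of that figure once vibrations enter the energy? Free energy (298 K, 1 atm, Grimme's treatment of low modes) in place of electronic energy lifts the barrier from the separate molecules by 14.2 kcal/mol. The treatment of low modes after Grimme gives each vibration an entropy between that of a harmonic oscillator and that of a free rotor, the softer vibrations lying closer to the rotor, while zero-point energy and enthalpy stay harmonic. Read as a free energy, the saddle point carries a 39.1 kcal/mol barrier above the isolated molecules, in free energy.

One more thing has to be known: where the count begins. Two partners offer two zeros, the molecules apart and the pair that they form. Counting from the complex of the two partners instead of the separate molecules adds 4.7 kcal/mol to the electronic barrier. The figure that belongs there is a 29.6 kcal/mol barrier above the partners' complex, in electronic energy. Its free-energy companion is a 32.8 kcal/mol barrier above the two partners' complex, in free energy. The potential imitates ωB97M-V with def2-TZVPD.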